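`[H]/N=[CH:8]/[N+:1](=[CH:6]/C)[CH-:2]C`

Two bonds define this step: C2-C8 forms and C8-N1 breaks, so that the imidoyl carbon C8 moves from the nitrogen N1 to the neighbouring carbon C2. In the reactant `[H]/N=[CH:8]/[N+:1](=[CH:6]/C)[CH-:2]C`, N1 is drawn with a positive formal charge and bonded to three carbons: C8, the iminium carbon C6 and the formally anionic C2, which bears a methyl group. In the product `[H]/N=[CH:8]/[CH:2](C)/[N:1]=[CH:6]\C`, C2 is a saturated carbon holding C8, and N1 is a neutral imine nitrogen still doubly bonded to C6. The drawing leaves several points open. How close has C2 come to C8 at the saddle point, and how much has C8-N1 stretched by then? Do the two events proceed at an equal pace?

On geometry, the optimised saddle point shows 1.74 Å for C2-C8 and 1.49 Å for C8-N1 at the transition state. For reference, the breaking bond starts as C8-N1 measuring 1.44 Å at the reactant end of the path, and the new bond ends as C2-C8 measuring 1.52 Å at the product end of the path. For the electronic description, the charges are IAO charges and the bond orders are of Wiberg's kind, in the IAO basis. By that analysis C2-C8 has made 57% of its change in bond order at the transition state, whereas C8-N1 has made 20% of its change in bond order. As for the sequence, along the path C8-N1 lags behind C2-C8. The degree of coupling is expressed by a synchronicity of 0.51 at the transition state. Regarding its location between the two minima, the transition state is early, and the path has a single stage.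

Does the formal carbanion give up charge on the way? The analysis assigns C2 with a charge of -0.21 e at the reactant end of the path, then C2 with a charge of -0.09 e at the transition state.

What remains is the energetic cost. Throughout, energies are given in electronic energy at B3LYP-D3(BJ)/def2-SVP in the gas phase, unless something else is named, and a barrier is counted from the minimum at the reactant end of the path. The migration is computed to have a 24.4 kcal/mol barrier in electronic energy above the minimum at the reactant end of the path at B3LYP-D3(BJ)/def2-SVP in the gas phase. The step closes with a -30.4 kcal/mol reaction energy in electronic energy between the minima at the two ends of the path at B3LYP-D3(BJ)/def2-SVP in the gas phase. On the same geometries the more reliable ωB97M-V/def2-TZVP gives this step a reaction energy of -37.6 kcal/mol.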